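The diene `[CH2:1]=[CH:4]/[CH:5]=[CH:7]/SCC` carries an ethylthio group on its terminal carbon C7, while the other terminus, C1, is an unsubstituted methylene end. Its partner `[CH2:8]=[CH2:3]` bears only hydrogens on C8 and C3. Joining the two gives `CCS[C@@H:7]1[CH:5]=[CH:4][CH2:1][CH2:8][CH2:3]1`, a ring of six carbons in which the sulfur sits on a saturated carbon next to the remaining double bond. Two bonds form, C1-C8 and C7-C3. C1-C4, C5-C7 and C8-C3 each drop to a single bond, and C4-C5 rises to a double bond. At the saddle point the reacting atoms make up a ring of six atoms.

From the structures alone, the forecaster reasoned that the sulfur substituent should push electron density into the diene and ease the reaction relative to an unsubstituted diene. It reasoned that the alkene has no acceptor group, so the help from sulfur should be slight. The forecaster expected an added cost for turning the diene, drawn extended, into the shape that can react. The forecaster also thought that the functional would give rather high barriers for steps of this type. For the reaction energy, the forecaster argued that trading three pi bonds for two sigma bonds and one pi bond should release much energy, and that the thioether would change the balance only slightly.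

A convention is needed at this point: unless something else is named, an energy here is an electronic energy at ωB97M-V/def2-TZVP on geometries from B3LYP-D3(BJ)/def2-SVP in the gas phase, and a barrier is counted from the separated molecules. For the saddle point the calculation finds a barrier in electronic energy above the separated molecules at ωB97M-V/def2-TZVP//B3LYP-D3(BJ)/def2-SVP in the gas phase that comes to 22.6 kcal/mol. The blind forecast of 23.0 kcal/mol for the barrier in electronic energy above the separated molecules at ωB97M-V/def2-TZVP//B3LYP-D3(BJ)/def2-SVP in the gas phase was 0.4 kcal/mol too high, which counts as a hit. Across the whole step the computed result is a -46.1 kcal/mol reaction energy in electronic energy between the separate, relaxed molecules of the two sides at ωB97M-V/def2-TZVP//B3LYP-D3(BJ)/def2-SVP in the gas phase. On this second quantity, the blind forecast of -40.0 kcal/mol for the reaction energy in electronic energy between the separate, relaxed molecules of the two sides at ωB97M-V/def2-TZVP//B3LYP-D3(BJ)/def2-SVP in the gas phase was 6.1 kcal/mol too high.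

The same saddle point can be quoted in other kinds of energy. As a start, going from electronic energy to electronic energy with zero-point energy at B3LYP-D3(BJ)/def2-SVP in the gas phase raises the barrier, counted from the separated molecules, by 2.6 kcal/mol. With thermal terms, going from electronic energy to enthalpy at B3LYP-D3(BJ)/def2-SVP in the gas phase raises the barrier, counted from the separated molecules, by 1.2 kcal/mol. The next kind gives a barrier in free energy (harmonic, 1 atm) above the separated molecules at ωB97M-V/def2-TZVP//B3LYP-D3(BJ)/def2-SVP in the gas phase that comes to 37.1 kcal/mol. The treatment of low modes after Grimme places the entropy of each vibration between that of a harmonic oscillator and that of a free rotor, closer to the rotor the softer the vibration, while zero-point energy and enthalpy stay harmonic. With this treatment the optimised structures yield a barrier in free energy (low modes after Grimme, 1 atm) above the separated molecules at ωB97M-V/def2-TZVP//B3LYP-D3(BJ)/def2-SVP in the gas phase that comes to 37.1 kcal/mol. The standard state remains to be chosen, and the harmonic value then becomes a barrier in free energy (harmonic, 1 M) above the separated molecules at ωB97M-V/def2-TZVP//B3LYP-D3(BJ)/def2-SVP in the gas phase that comes to 35.2 kcal/mol.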